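`F[C:1]([CH:8]=[CH2:2])=[CH2:7].CO[C:6]1=[CH:5]CCC1=O`

Six reacting atoms form the ring at the saddle point in which the bonds of this step change: C2, C8, C1, C7, C5 and C6, in an exo shape. The reaction as drawn is `F[C:1]([CH:8]=[CH2:2])=[CH2:7].CO[C:6]1=[CH:5]CCC1=O>>CO[C@@:6]12C(=O)CC[C@@H:5]1[CH2:7][C:1](F)=[CH:8][CH2:2]2`. As drawn, from left to right, this step is a Diels-Alder reaction. The diene is an open chain of four carbons, with a double bond between C7 and C1, a single bond between C1 and C8, and a double bond between C8 and C2. C1 carries a fluorine, C8 carries a hydrogen, and C7 and C2 are methylene ends. The dienophile is a five-membered ring ketone with a ring double bond between C6 and C5. C6 carries a methoxy group and is bonded to the ketone carbon, while C5 carries one hydrogen and is bonded to a ring methylene. Two bonds form, C2-C6 and C7-C5. C1-C7, C2-C8 and C6-C5 each drop to a single bond, and C8-C1 rises to a double bond. The product has a new six-membered ring fused to the five-membered ring at C6-C5. Its fluorine stands on the new double bond, C6 bears the methoxy group and no hydrogen, and C5 keeps its hydrogen. The two barriers are taken from the separated molecules; one level serves throughout, B3LYP-D3(BJ)/def2-SVP, for geometries and harmonic frequencies too; free energies are for ideal gases at 1 atm each, 298.15 K; in this class two molecules meet at the saddle point. A free energy of activation holds more than the electronic barrier: the changes in zero-point energy and thermal enthalpy, and the entropy change times minus the temperature. This step's barrier is 13.9 kcal/mol in electronic energy and 28.8 kcal/mol in free energy: a correction of +14.9 kcal/mol. Taken alone the entropy term amounts to +14.1 kcal/mol; joining two freely moving molecules into one unit at the saddle point trades translation and rotation for vibration. +15.0 kcal/mol is the median correction over 3,917 of the class's steps, and +14.2 kcal/mol to +15.8 kcal/mol holds four in five of them; the step told here lies inside that range. On a further step of the class add 15.0 kcal/mol to the electronic barrier and keep a margin of 0.8 kcal/mol: that held in at least four of five counted steps. Here: 13.9 kcal/mol plus 15.0 kcal/mol makes 28.9 kcal/mol, against 28.8 kcal/mol computed: 0.1 kcal/mol apart, inside the margin. This step's electronic barrier is better taken from ωB97M-V/def2-TZVP, which on the same geometries gives 23.3 kcal/mol.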